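In `C/[N+:10]([CH2-:2])=[CH:4]/[C:9](C)=[O:7].C[C:8]#[C:3]Br>>C[N:10]1[CH2:2][C:3](Br)=[C:8](C)[C@H:4]1[C:9](C)=[O:7]`, an acetyl group sits on C4, a methyl group sits on N10, and a methyl group and a bromine atom sit on the alkyne carbons C8 and C3 respectively. As drawn, from left to right, this step is a 1,3-dipolar cycloaddition of an azomethine ylide to an alkyne. The ylide `[CH2-:2]/[N+:10](C)=[CH:4]\[C:9](C)=[O:7]` is built on a chain of three atoms, C2, N10 and C4. C2 is a methylene end that carries a formal negative charge and two hydrogens. N10 carries the formal positive charge and a methyl group, and a double bond joins it to C4 as drawn. C4 bears one hydrogen and the acetyl group, whose carbonyl carbon C9 is double-bonded to O7 and carries a methyl group of its own. The alkyne `C[C:8]#[C:3]Br` has a triple bond between C8 and C3. C8 carries a methyl group and C3 a bromine atom, so neither alkyne carbon bears a hydrogen. Two bonds form between the molecules: C4-C8 joins the acetyl-bearing end of the ylide to the methyl-bearing alkyne carbon, and C2-C3 joins the methylene end to the bromine-bearing carbon. C8-C3 drops to a double bond, and N10-C4 drops to a single bond. The product `C[C:9](=[O:7])[C@@H:4]1[C:8](C)=[C:3](Br)[CH2:2][N:10]1C` holds a new five-membered ring of N10, C2, C3, C8 and C4, and it carries no formal charge. In it N10 is an amine nitrogen with its methyl group, C2 is a ring methylene, C3 and C8 are alkene carbons bearing the bromine atom and the methyl group, and C4, bonded to N10, C8, C9 and one hydrogen, is a stereocentre. Counted from the separated molecules: electronic energies, gas phase, geometries from B3LYP-D3(BJ)/def2-SVP throughout. This step's barrier is 7.6 kcal/mol at M06-2X/def2-TZVP and 6.7 kcal/mol at ωB97M-V/def2-TZVP: it moves by -0.9 kcal/mol. Among the 49 steps of its class computed alike the median move is -0.6 kcal/mol; between -1.1 kcal/mol and -0.4 kcal/mol lie eight of ten: this step lies inside that span. For a next step of this class computed alike: add the class's median to the barrier at M06-2X/def2-TZVP and allow for 0.5 kcal/mol: so near the sum came to the barrier at ωB97M-V/def2-TZVP in eight of ten or more of these steps. This step's own sum, 7.0 kcal/mol, misses its barrier at ωB97M-V/def2-TZVP by 0.3 kcal/mol: within the allowance.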